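Take the step as drawn, `C/[N:3]=[C:1](\C1CC1)[N-:6][N+:2]#[C:5]c1cc(F)cc(F)c1>>C[n:3]1[c:1](C2CC2)[n:6][n:2][c:5]1-c1cc(F)cc(F)c1`: one bond has to be made, C5-N3, and none is drawn as broken. The step drawn here, read from left to right, is a ring closure of an N-imidoyl nitrile imine to a 4H-1,2,4-triazole. What stands around the reacting atoms? N3 carries a methyl group and is drawn double to C1. C1 carries a cyclopropyl group and a single bond to N6, which bears the formal negative charge. N6 is joined to N2, which bears the formal positive charge, and N2 is drawn triple to C5, the carbon that holds the difluorophenyl group. The new bond links the two ends of this chain. The product holds a five-membered ring.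

The drawing rewrites other bonds as well: C1-N3 drops to a single bond, N6-C1 rises to a double bond, and C5-N2 goes from triple to double. A drawing says nothing about how these changes are spaced along the path, so what has to be known? How far apart are C5 and N3 at the saddle point, and how much of the new bond exists there? The calculation places C5-N3 at 2.50 Å at the transition state, and next C5-N3 at 1.38 Å at the product end of the path. By bond order is meant the Wiberg bond order in the IAO basis, by charge the IAO charge, at B3LYP-D3(BJ)/def2-SVP. The new link carries a C5-N3 bond order of 0.17 at the transition state, and C5-N3 has made 11% of its change in bond order. And the bonds of the chain? They stand at an N6-C1 bond order of 1.11, a C1-N3 bond order of 1.72 and a C5-N2 bond order of 2.19. Where between reactant and product does this structure lie? This is an early transition state.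

What charge do the two ends of the new bond carry, and does it shift on the way? The path starts with C5 with a charge of 0.08 e at the reactant end of the path and N3 with a charge of -0.37 e. It then reaches C5 with a charge of 0.13 e at the transition state and N3 with a charge of -0.35 e.

That leaves the energy: how high is the climb to this structure, and where does the step end? The setting, unless another is named: free energy (harmonic, 1 atm), ωB97M-V/def2-TZVP//B3LYP-D3(BJ)/def2-SVP, the gas phase, with a barrier measured from the minimum at the reactant end of the path. The calculation gives a 4.0 kcal/mol barrier in free energy (harmonic, 1 atm) above the minimum at the reactant end of the path at ωB97M-V/def2-TZVP//B3LYP-D3(BJ)/def2-SVP in the gas phase. The step closes with a reaction energy that comes to -59.5 kcal/mol in free energy (harmonic, 1 atm) between the minima at the two ends of the path at ωB97M-V/def2-TZVP//B3LYP-D3(BJ)/def2-SVP in the gas phase.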